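`[c:8]1([Cl:1])[c:9](-[n:4]2[n:3]nc(C)[c:6]2[CH2:7]CC)[c:2]([Cl:5])cc(C(F)(F)F)c1`

Two rings to keep in mind: a five-membered triazole and a six-membered benzene ring, joined by a single bond from N4 to C9. Here is the drawing: `[c:8]1([Cl:1])[c:9](-[n:4]2[n:3]nc(C)[c:6]2[CH2:7]CC)[c:2]([Cl:5])cc(C(F)(F)F)c1` The triazole carries a propyl chain on C6 and a methyl group on the next ring carbon, and the benzene ring has a trifluoromethyl group across from C9. The start and end share a drawing, and the moving part is the N4-C9 bond. What happens here is the passage of two joined aromatic rings through a common plane. Next to the axis, C8 bears a chlorine, C2 bears a chlorine, C6 bears a methylene carbon and N3 is bare. Behind both geometries and energies stands the neural network potential OrbMol v2.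

The forecaster, working from the drawing alone, put the rings roughly at right angles at the start, with both chlorines lying above and below the triazole face and clear of the propyl methylene. The pull toward flatness looked weak to the forecaster, because the electron-poor aryl ring and a nitrogen lone pair already committed to the triazole offered little conjugation, and the lopsided chain seemed enough to tip the twist a little off square. In the flat form, the forecaster saw the chlorine on C2 running straight into the methylene on C6 as the dominant cost, with the chlorine on C8 meeting the lone pair on N3 as a milder but still repulsive contact. The five-membered ring splayed its substituents outward, the forecaster reasoned, and that eased both contacts compared with a six-membered partner. Bending at the pivot, opening the angles at C9 and N4, and turning the chain to face its hydrogens toward the chlorine offered further relief, while the remote trifluoromethyl group hardly counted. Together this pointed to a substantial but not extreme barrier.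

Now the calculation, geometry first. The twist about N4-C9 is about 80° at the start, 4° at the transition state and about 80° at the end. The forecast of 85° for the twist at the start was about 5° too wide. In the flat form C6 lines up with C2, and N3 with C8. Where C6 passes C2, the nearest approach is H7···Cl5 at 2.40 Å, and where N3 passes C8, the nearest approach is N3···Cl1 at 2.70 Å. N4-C9 is 1.44 Å in the transition state, against 1.41 Å at the start and 1.41 Å at the end. The potential imitates ωB97M-V in def2-TZVPD. At the start the angle C6-N4-C9 is 128°, at the transition state 139°, at the end 129°.

On to the energy. The zero is the first minimum, with gas-phase electronic energy. The path passes through a saddle point 30.4 kcal/mol above the start. The path started from a single initial conformer. For the barrier the guess was 18.0 kcal/mol, 12.4 kcal/mol too low. The end lies at 0.1 kcal/mol against the start, which counts as level. A turn in the opposite sense is equivalent in the drawing, as one ring is symmetric about the axis, and was not computed.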